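How high is the barrier of this step, and which number does that phrase mean? The step is `C[SiH:2](C)[C@H:8]1[CH:7]=[CH:6][CH:9]=[C:3]1Cl>>C[SiH:2](C)[C@@:3]1(Cl)[CH:8]=[CH:7][CH:6]=[CH:9]1`. The dimethylsilyl group sits on ring carbon C8, which also bears a hydrogen, and the neighbouring ring carbon C3 carries chlorine and a double bond to C9. The Si2-C8 bond breaks and the new Si2-C3 bond forms. C8-C7 and C9-C6 rise to double bonds, while C3-C9 and C6-C7 drop to single bonds. The step drawn here, read from left to right, is a [1,5]-sigmatropic shift of a silyl group around a cyclopentadiene ring.

The forecaster reasoned that silicon should migrate easily around this ring because its long, polarizable bonds to carbon and its diffuse valence orbitals could bind both ring carbons at once. The forecaster pictured the silyl group as already close to where the saddle point would need it. It reasoned that the adjacent positions of C8 and C3 should favour the shift. The chlorine on C3 was thought to neither hinder nor assist much. For the product, the forecaster expected a cost from losing the conjugation of chlorine with the diene. It reasoned that placing the silyl group and chlorine on one saturated carbon should add to that cost. It expected silicon beside the carbon-chlorine bond to offset this in part. The product should therefore lie above the reactant.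

Unless something else is named, an energy here is an electronic energy at ωB97M-V/def2-TZVP on geometries from B3LYP-D3(BJ)/def2-SVP in the gas phase, and a barrier is counted from the reactant at its lowest located minimum. The saddle point stands at a barrier of 16.9 kcal/mol in electronic energy above the reactant at its lowest located minimum at ωB97M-V/def2-TZVP//B3LYP-D3(BJ)/def2-SVP in the gas phase. The blind forecast of 16.0 kcal/mol for the barrier in electronic energy above the reactant at its lowest located minimum at ωB97M-V/def2-TZVP//B3LYP-D3(BJ)/def2-SVP in the gas phase lies 0.9 kcal/mol under the calculated value and counts as a hit.

The ladder of kinds of energy begins with a barrier of 16.5 kcal/mol in electronic energy with zero-point energy above the reactant at its lowest located minimum at ωB97M-V/def2-TZVP//B3LYP-D3(BJ)/def2-SVP in the gas phase. Its next rung is a barrier of 16.1 kcal/mol in enthalpy above the reactant at its lowest located minimum at ωB97M-V/def2-TZVP//B3LYP-D3(BJ)/def2-SVP in the gas phase. Then comes a barrier of 17.3 kcal/mol in free energy (harmonic, 1 atm) above the reactant at its lowest located minimum at ωB97M-V/def2-TZVP//B3LYP-D3(BJ)/def2-SVP in the gas phase. A different treatment of the soft vibrations leaves a barrier of 17.1 kcal/mol in free energy (low modes after Grimme, 1 atm) above the reactant at its lowest located minimum at ωB97M-V/def2-TZVP//B3LYP-D3(BJ)/def2-SVP in the gas phase. The standard state of a free energy for a dissolved species is the reference concentration at which that species is counted, chosen by convention. The change of standard state yields a barrier of 17.3 kcal/mol in free energy (harmonic, 1 M) above the reactant at its lowest located minimum at ωB97M-V/def2-TZVP//B3LYP-D3(BJ)/def2-SVP in the gas phase. The same change, applied to the other vibrational treatment, yields a barrier of 17.1 kcal/mol in free energy (low modes after Grimme, 1 M) above the reactant at its lowest located minimum at ωB97M-V/def2-TZVP//B3LYP-D3(BJ)/def2-SVP in the gas phase.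

The count can also begin at a second starting point, and then the calculation finds a barrier of 15.9 kcal/mol in electronic energy above the minimum at the reactant end of the path at ωB97M-V/def2-TZVP//B3LYP-D3(BJ)/def2-SVP in the gas phase.

Where does the step lead? The path ends with a reaction energy of 3.3 kcal/mol in electronic energy between the minima at the two ends of the path at ωB97M-V/def2-TZVP//B3LYP-D3(BJ)/def2-SVP in the gas phase. The geometry method has a reaction energy of 3.7 kcal/mol in electronic energy between the minima at the two ends of the path at B3LYP-D3(BJ)/def2-SVP in the gas phase. The calculation also has a reaction energy of 4.1 kcal/mol in electronic energy between the separate, relaxed molecules of the two sides at ωB97M-V/def2-TZVP//B3LYP-D3(BJ)/def2-SVP in the gas phase. The blind forecast of 3.0 kcal/mol for the reaction energy in electronic energy between the separate, relaxed molecules of the two sides at ωB97M-V/def2-TZVP//B3LYP-D3(BJ)/def2-SVP in the gas phase lies 1.1 kcal/mol under the calculated value and counts as a hit.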